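What could the forecaster see, and what stayed hidden? It had the drawn step before it: `COC(=O)[N:2]=[N+:1]=[N-:6].COC(OC)/[CH:8]=[CH:9]\C>>COC(=O)[N:2]1[N:1]=[N:6][C@@H:9](C)[C@H:8]1C(OC)OC`. Every energy, length and charge of the calculation stayed out of its sight. As drawn, from left to right, this step is a 1,3-dipolar cycloaddition of an azide to an alkene. Partner A is `COC(=O)[N:2]=[N+:1]=[N-:6]`, which bears N1, N2 and N6, and partner B is `C/[CH:9]=[CH:8]\C(OC)OC`, which bears C8 and C9.

What can anyone read off these drawings? N2 carries the methoxycarbonyl group, and N1 stands between N2 and N6. C8 carries the carbon with two methoxy groups, and C9 carries a methyl group. Two new bonds form, N2-C8 and N6-C9, and a five-membered ring closes over N2, N1, N6, C9 and C8. N2-N1 and C8-C9 each drop to a single bond.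

What would somebody with only these drawings guess? The forecaster reasoned that the methoxycarbonyl group on N2 would lower the vacant orbital of the azide. It reasoned that the filled alkene orbital would donate into that vacant orbital. It argued that the methyl group on C9 should donate and that the larger orbital coefficient should sit on C8. The forecaster mistook N2 for the more electrophilic end, which in an azide is the terminal nitrogen, here N6, and so concluded that C8 should pair with N2. It expected N2-C8 to be the shorter of the two forming bonds at the transition state.

How high should the step be? The forecaster judged that the methoxycarbonyl group should help compared with a plain alkyl azide. It thought that the two alkene substituents and the rehybridising of both carbons would keep the cost up. And where on the path should the saddle point lie? The forecaster pictured the ring as partly closed and the azide as still close to linear, and it concluded that the transition state would be central.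

Now the calculation. Is there a true saddle point, and how many stages does the path need? The optimised structure has a single imaginary frequency of 328i cm-1, and the path has a single stage. Which motion crosses that saddle? Of the stretching of the two forming bonds in the imaginary mode, N2-C8 makes up 36%, and of the stretching of the two forming bonds in the imaginary mode, N6-C9 makes up 64%.

How long are the forming bonds there? The structure shows N2-C8 measuring 2.18 Å at the transition state. The forecast of 2.15 Å for N2-C8 was 0.03 Å too short, which counts as a hit. Beside it stands N6-C9 measuring 2.09 Å. The forecast of 2.30 Å for N6-C9 was 0.21 Å too long. The guess that N2-C8 would be the shorter of the two forming bonds does not hold. What do those lengths become in the finished ring? The computed product has N2-C8 measuring 1.47 Å at the product end of the path and N6-C9 measuring 1.49 Å.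

Lengths alone leave open how much bonding exists at the saddle point, so a measure is needed. By bond order is meant the Wiberg bond order in the IAO basis, by charge the IAO charge, at B3LYP-D3(BJ)/def2-SVP. The forming bonds show a bond order of 0.31 for N2-C8 at the transition state and a bond order of 0.39 for N6-C9. Among the bonds already present in the partners stand a bond order of 1.33 for N2-N1, a bond order of 1.49 for C8-C9 and a bond order of 2.13 for N1-N6. How far have the new bonds come? N2-C8 has made 32% of its change in bond order, and N6-C9 has made 40% of its change in bond order. The two forming bonds have made 36% of their change in bond order on average. The blind forecast that the transition state would be central does not hold: the transition state is early.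

Does charge cross between the partners at that point? Partner A has taken up 0.14 e of charge at the transition state, and partner B has given up 0.14 e of charge at the transition state.

Energies need a convention before they can mean anything: what follows is electronic energy at ωB97M-V/def2-TZVP on geometries from B3LYP-D3(BJ)/def2-SVP in the gas phase, with each barrier counted from the separated molecules, wherever nothing else is named. Which pair of frontier orbitals lies closer? The gap from the HOMO of partner A to the LUMO of partner B at B3LYP-D3(BJ)/def2-SVP, 8.5 eV, is larger than the gap from the HOMO of partner B to the LUMO of partner A at B3LYP-D3(BJ)/def2-SVP, 5.4 eV. How much energy separates the two sides of the step? The calculation has a reaction energy of -35.1 kcal/mol in electronic energy between the separate, relaxed molecules of the two sides at ωB97M-V/def2-TZVP//B3LYP-D3(BJ)/def2-SVP in the gas phase.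

What does it cost to bend each partner into its saddle-point shape, and what comes back once the two interact? The electronic distortion energy of partner A at B3LYP-D3(BJ)/def2-SVP in the gas phase, 26.1 kcal/mol, is larger than that of partner B, 7.8 kcal/mol. The 26.1 kcal/mol of electronic energy to distort partner A, the 7.8 kcal/mol of electronic energy to distort partner B and the electronic interaction energy of -22.9 kcal/mol between them add up to the barrier of 11.0 kcal/mol in electronic energy above the separated molecules at B3LYP-D3(BJ)/def2-SVP in the gas phase.

That leaves the question the forecaster faced, the height of the step at the reference method. For that height the calculation has an 18.8 kcal/mol barrier in electronic energy above the separated molecules at ωB97M-V/def2-TZVP//B3LYP-D3(BJ)/def2-SVP in the gas phase. The blind forecast of 22.0 kcal/mol for the barrier in electronic energy above the separated molecules at ωB97M-V/def2-TZVP//B3LYP-D3(BJ)/def2-SVP in the gas phase was 3.2 kcal/mol too high.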